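The bonds to be made and broken in `COC(=O)Cc1cccc[n:1]1.[CH2:4]1[O:6][O:7]1>>COC(=O)Cc1cccc[n+:1]1[O-:6].[CH2:4]=[O:7]` are these: N1-O6 forms, while O6-O7 and O6-C4 break. As drawn, from left to right, this step is an oxidation of a pyridine at nitrogen to its N-oxide by a dioxirane. On the left stands `COC(=O)Cc1cccc[n:1]1`, a pyridine ring of six atoms with N1 as its one nitrogen. The ring carbon on one side of N1 carries a methylene group, and that methylene is joined to the carbonyl carbon of a methyl ester. The ring carbon on the other side of N1 carries a hydrogen. N1 itself has no formal charge and bears no substituent. Its partner, `[CH2:4]1[O:6][O:7]1`, is a three-membered ring of C4, O6 and O7, in which C4 bears two hydrogens and the two oxygens are bonded to each other. On the right stand two molecules, and the three-membered ring is gone. In `COC(=O)Cc1cccc[n+:1]1[O-:6]`, O6 is bonded to N1 alone; N1 has a formal positive charge and O6 a formal negative charge. The other product, `[CH2:4]=[O:7]`, is formaldehyde, in which O7 is the one atom bonded to C4 besides its two hydrogens. O7-C4 rises to a double bond. Reaction energies are differences between the separate, relaxed molecules of the two sides; one set of geometries, optimised at B3LYP-D3(BJ)/def2-SVP, serves both levels; the energies are electronic, in the gas phase. The reaction energy of this step is -37.2 kcal/mol at B3LYP-D3(BJ)/def2-SVP, -30.2 kcal/mol at ωB97M-V/def2-TZVP: a shift of +7.0 kcal/mol. For this class (36 counted steps), the same change of level shifts the reaction energy by +6.8 kcal/mol in the median, by +6.2 kcal/mol to +7.7 kcal/mol in eight of ten; among those counted, this step lies inside that span. On a further step of the class, the class's rule gives that step's reaction energy at ωB97M-V/def2-TZVP as the one at B3LYP-D3(BJ)/def2-SVP plus 6.8 kcal/mol; 0.9 kcal/mol is the margin, that span's farthest reach from its median; what the margin covers is the shift's spread among the counted steps, not the error of either level. Applied to this step, the rule turns -37.2 kcal/mol into -30.4 kcal/mol (plus 6.8 kcal/mol); the value computed at ωB97M-V/def2-TZVP is -30.2 kcal/mol, 0.2 kcal/mol away, inside the margin; the rule aside, 7.0 kcal/mol separates the value at B3LYP-D3(BJ)/def2-SVP from the value at ωB97M-V/def2-TZVP.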